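What can be read off the drawings before any energy is asked for? The hydrogen member is `[CH:6]#[N+:8][CH2-:7].Fc1ccccc1[C:3]#[CH:4]>>Fc1ccccc1[C:3]1=[CH:4][CH2:7][N:8]=[CH:6]1`, and the phenyl member is `c1ccc([C:6]#[N+:8][CH2-:7])cc1.Fc1ccccc1[C:3]#[CH:4]>>Fc1ccccc1[C:3]1=[CH:4][CH2:7][N:8]=[C:6]1c1ccccc1`. Both use the same alkyne, `[CH:4]#[C:3]c1ccccc1F`, with a fluorinated benzene ring on C3 and a hydrogen on C4. The partner is `[CH:6]#[N+:8][CH2-:7]` in one member and `[CH2-:7][N+:8]#[C:6]c1ccccc1` in the other, and in each of them C7 is a methylene end bonded to N8. The group on C6, a hydrogen or a phenyl ring, is the one change. It sits directly on a reacting atom, for C6 forms a new bond to C3. C7-C4 is the second new bond, and the two close a five-membered ring. In the phenyl product `Fc1ccccc1C1=CCN=C1c1ccccc1` the two rings stand on adjacent atoms of that new ring.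

What should such a group do to the barrier? The forecaster reasoned that a phenyl group on C6 would spread the charge of the dipole and stabilise the separated molecule. It reasoned that this stabilisation would have to be paid back as the dipole bends. It argued that bending would also cost more with a heavy conjugated ring than with a hydrogen atom. The forecaster pictured the two rings in close contact near the forming C6-C3 bond. The hydrogen member would carry none of these penalties. The forecaster concluded that the hydrogen member would have the lower barrier, and it guessed at the size of the gap.

What follows is electronic energy at ωB97M-V/def2-TZVP on geometries from B3LYP-D3(BJ)/def2-SVP in the gas phase wherever nothing else is named, with each barrier counted from the separated molecules. As for the ordering of the two members, the blind forecast that the hydrogen member would have the lower barrier does not hold: the barrier in electronic energy above the separated molecules at ωB97M-V/def2-TZVP//B3LYP-D3(BJ)/def2-SVP in the gas phase for the hydrogen member, 8.3 kcal/mol, is higher than that for the phenyl member, 6.2 kcal/mol. The blind forecast of 3.0 kcal/mol for the gap by which the hydrogen member would lie below the other, both barriers taken in electronic energy above the separated molecules at ωB97M-V/def2-TZVP//B3LYP-D3(BJ)/def2-SVP in the gas phase, came out 5.1 kcal/mol too large.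

What does the exchange of one group do, expressed as a single figure? The barrier in electronic energy above the separated molecules at ωB97M-V/def2-TZVP//B3LYP-D3(BJ)/def2-SVP in the gas phase of the phenyl member lies 2.1 kcal/mol below that of the hydrogen member.

A figure for the barrier says nothing yet about the structure at the saddle point, and that has to be looked at directly. Before any talk of progress, the yardstick needs stating: by bond order is meant the Wiberg bond order in the IAO basis, at B3LYP-D3(BJ)/def2-SVP. How long are the two forming bonds? Start with the member that carries the hydrogen on C6: C7-C4 at the transition state of the hydrogen member, 2.41 Å, is shorter than C6-C3, 2.50 Å. Now the member with the ring on C6: C7-C4 at the transition state of the phenyl member, 2.42 Å, is shorter than C6-C3, 2.53 Å.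

How do the two members compare once distances and progress are laid side by side? The two members are about the same in the C6-C3 distance, the C7-C4 distance, the share of its change in bond order that C6-C3 has made and the share of its change in bond order that C7-C4 has made, all at the transition state. Where on the path does the saddle point stand? The transition state is early in both members.

Then the far end of the path has to be checked, where the ring is closed. The reaction energy in electronic energy between the separate, relaxed molecules of the two sides at ωB97M-V/def2-TZVP//B3LYP-D3(BJ)/def2-SVP in the gas phase for the hydrogen member, -95.6 kcal/mol, and that for the phenyl member, -95.8 kcal/mol, are about the same.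

One more pair of barriers remains to be asked for. The barrier in electronic energy above the separated molecules at B3LYP-D3(BJ)/def2-SVP in the gas phase for the hydrogen member, 5.8 kcal/mol, is higher than that for the phenyl member, 1.6 kcal/mol.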